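Bonds to make and break, on the labels of `c1cc(-c2ncco2)c[c:5]([N+:1]#[C-:2])c1>>c1cc(-c2ncco2)c[c:5]([C:2]#[N:1])c1`: C5-C2 and C5-N1. The step drawn here, read from left to right, is a rearrangement of an isocyanide to a nitrile. Left side, for later me: the reactant is a benzene ring with two substituents meta to each other, an isocyano group on C5 and an oxazole ring on the other substituted ring carbon. The oxazole is a five-membered ring of one oxygen, one nitrogen and three carbons, and it is tied to the benzene ring through the carbon between its oxygen and its nitrogen. C5 is a ring carbon with no hydrogen, and its substituent atom here is N1. N1 has two neighbours, C5 and C2, and carries a formal positive charge. C2 is terminal, with a triple bond to N1 and a formal negative charge. Right side: the product is a benzonitrile carrying the oxazole ring meta to its cyano group. C5-C2 is the new bond and C5-N1 is lost. C2 now stands between C5 and N1, with a triple bond to N1, and N1 is the terminal atom. Neither atom bears a formal charge on this side.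
Only the level of the energy changes: the geometries are those of B3LYP-D3(BJ)/def2-SVP; electronic energies in the gas phase are used throughout; reaction energies are differences between the reactant and the product, each at its lowest located minimum. At B3LYP-D3(BJ)/def2-SVP this step's reaction energy is -19.2 kcal/mol; at B3LYP-D3(BJ)/def2-TZVP it is -20.9 kcal/mol; the shift is -1.7 kcal/mol. Among the 192 steps counted for this class, the median shift is -1.6 kcal/mol and eight of ten fall between -1.7 kcal/mol and -1.3 kcal/mol; this step is among those counted and lies at the lower end of that span. As to a further step of the class, take 1.6 kcal/mol off the value at B3LYP-D3(BJ)/def2-SVP, and the result estimates its reaction energy at B3LYP-D3(BJ)/def2-TZVP, allowing 0.3 kcal/mol (how far the span above reaches from its median); the margin tells how well the one level can stand in for the other in this class, not how accurate either is. On this step: -19.2 kcal/mol less 1.6 kcal/mol gives -20.8 kcal/mol, against -20.9 kcal/mol at B3LYP-D3(BJ)/def2-TZVP; the difference, 0.1 kcal/mol, is inside the margin.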